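Which bonds have to be made and broken in `C[C:9]1(C)[CH:2]=[C:8](C(F)(F)F)[CH:3]=[CH:6][S:5]1>>C[C:9](C)=[CH:2]/[C:8](C(F)(F)F)=[CH:3]\[CH:6]=[S:5]`?

One bond has to break: S5-C9. No pair of unbonded atoms becomes bonded. The step drawn here, read from left to right, is a six-electron ring opening of a 2H-thiopyran, in which the bond from sulfur to the saturated ring carbon breaks, to an open-chain thiocarbonyl compound with a cis middle double bond.

Take the left side. The reactant is a six-membered ring of one sulfur and five carbons, and reading round it gives S5, C9, C2, C8, C3, C6 and back to S5. Its two carbon-carbon double bonds are C2-C8 and C3-C6, and S5 has single bonds to C9 and C6. C9 carries two methyl groups, C8 carries the trifluoromethyl group, and C2, C3 and C6 carry one hydrogen each. C9 has four neighbours here: S5, C2 and the two methyl carbons.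

Now the right side. The ring is open: a chain runs from C9 through C2, C8 and C3 to C6 and ends at S5. C9 has three neighbours on this side, and S5 has one. C9-C2 rises to a double bond. C2-C8 drops to a single bond. C8-C3 rises to a double bond. C3-C6 drops to a single bond. S5-C6 rises to a double bond, and this is the thiocarbonyl group of the product. No atom on either side bears a formal charge.

All energies are electronic energies in the gas phase; a reaction energy is the difference between the reactant and the product, each at its lowest located minimum; the geometries come from B3LYP-D3(BJ)/def2-SVP and stay the same at both levels. At B3LYP/def2-SVP this step's reaction energy is 13.6 kcal/mol; at B3LYP-D3(BJ)/def2-SVP it is 16.1 kcal/mol: the reaction energy shifts by +2.5 kcal/mol. In this class, with 290 steps counted, shifts run from +1.4 kcal/mol to +4.0 kcal/mol in eight cases of ten, with a median of +2.7 kcal/mol; this step is among those counted and lies inside that span. Given a further step of the class, the reaction energy at B3LYP-D3(BJ)/def2-SVP is estimated as the one at B3LYP/def2-SVP plus 2.7 kcal/mol, with a margin of 1.3 kcal/mol, that span's farthest reach from its median; such a margin covers the move from one level to the other and says nothing of the error left at the second. Worked on this step, 13.6 kcal/mol plus 2.7 kcal/mol makes 16.3 kcal/mol, where B3LYP-D3(BJ)/def2-SVP gives 16.1 kcal/mol; 0.2 kcal/mol apart, inside the margin.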